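Question: for the addition of `CO[B:8]([CH2:9]/[CH:1]=[CH:6]/Cl)OC` to `[CH2:3]=[O:4]`, which bonds change, and how high is the barrier at each of the levels applied to the stationary points of this step?

Two bonds have to be made and one has to be broken. C6-C3 forms between the chlorine-bearing alkene carbon of the boronate and the carbonyl carbon. B8-O4 forms between boron and the carbonyl oxygen. C9-B8 breaks, which releases the methylene carbon from boron. The drawn structures show three further changes. C1-C9 rises to a double bond. C6-C1 drops to a single bond. O4-C3 drops to a single bond. With labels the step reads `CO[B:8](OC)[CH2:9]/[CH:1]=[CH:6]/Cl.[CH2:3]=[O:4]>>CO[B:8](OC)[O:4][CH2:3][C@H:6](Cl)[CH:1]=[CH2:9]`, and the product is `[CH2:9]=[CH:1][C@@H:6](Cl)[CH2:3][O:4][B:8](OC)OC`, in which C6 carries chlorine, a vinyl group and the new link to C3, while O4 is held by boron beside the two methoxy groups.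

The labelled atoms that take part are C6, C3, O4, B8, C9 and C1. Going round them, every neighbouring pair is joined by one of the six changing bonds, so at the saddle point the reacting atoms form a ring of six atoms, and its shape there is a boat. The saddle point and the minima on both sides were optimised at B3LYP-D3(BJ)/def2-SVP in the gas phase, and every other level is a single point on those geometries.

Three things are open. How high is the barrier at the level of the geometries? What do the other levels give for it? What do they give for the reaction energy?

As to conventions, what follows is electronic energy at B3LYP-D3(BJ)/def2-SVP in the gas phase wherever nothing else is named, with each barrier counted from the separated molecules. For the climb to the saddle point the calculation gives a barrier of 4.7 kcal/mol in electronic energy above the separated molecules at B3LYP-D3(BJ)/def2-SVP in the gas phase. The same functional stripped of its correction term comes next, and there the calculation gives a barrier of 11.6 kcal/mol in electronic energy above the separated molecules at B3LYP/def2-SVP//B3LYP-D3(BJ)/def2-SVP in the gas phase. A second functional with a second basis set yields a barrier of 6.6 kcal/mol in electronic energy above the separated molecules at PBE0-D3(BJ)/def2-TZVP//B3LYP-D3(BJ)/def2-SVP in the gas phase. The third functional yields a barrier of 9.0 kcal/mol in electronic energy above the separated molecules at ωB97X-D/def2-SVP//B3LYP-D3(BJ)/def2-SVP in the gas phase.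

Now the energy between the two sides, in the same order of levels. The calculation gives a reaction energy of -51.5 kcal/mol in electronic energy between the separate, relaxed molecules of the two sides at B3LYP-D3(BJ)/def2-SVP in the gas phase. Next comes a reaction energy of -47.2 kcal/mol in electronic energy between the separate, relaxed molecules of the two sides at B3LYP/def2-SVP//B3LYP-D3(BJ)/def2-SVP in the gas phase. Then comes a reaction energy of -49.7 kcal/mol in electronic energy between the separate, relaxed molecules of the two sides at PBE0-D3(BJ)/def2-TZVP//B3LYP-D3(BJ)/def2-SVP in the gas phase. The remaining functional gives a reaction energy of -51.3 kcal/mol in electronic energy between the separate, relaxed molecules of the two sides at ωB97X-D/def2-SVP//B3LYP-D3(BJ)/def2-SVP in the gas phase.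

How does each barrier stand against that of the geometries' own level? According to the calculation, going from B3LYP-D3(BJ)/def2-SVP to B3LYP/def2-SVP//B3LYP-D3(BJ)/def2-SVP, in electronic energy in the gas phase, raises the barrier, counted from the separated molecules, by 6.9 kcal/mol. Likewise, going from B3LYP-D3(BJ)/def2-SVP to PBE0-D3(BJ)/def2-TZVP//B3LYP-D3(BJ)/def2-SVP, in electronic energy in the gas phase, raises the barrier, counted from the separated molecules, by 1.9 kcal/mol. Finally, going from B3LYP-D3(BJ)/def2-SVP to ωB97X-D/def2-SVP//B3LYP-D3(BJ)/def2-SVP, in electronic energy in the gas phase, raises the barrier, counted from the separated molecules, by 4.3 kcal/mol.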